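The forecaster could see the drawn structures and which bonds change, along with the level and the medium. It could see no number of the calculation: no energy, no length, no bond order.

The step as drawn is `C[SiH:5](C)[C:7](c1ccc(Cl)cc1)=[O:4]>>C[SiH:5](C)[O:4][C:7]c1ccc(Cl)cc1`. On the left, Si5 carries two methyl groups and a hydrogen and is bonded to the carbonyl carbon C7, which also bears O4 and a ring with a chlorine atom para to C7. On the right, Si5 sits on O4, while C7 keeps the ring and O4 and has no bond to silicon, which leaves a divalent carbon. Si5-O4 forms, Si5-C7 breaks, and C7-O4 drops to a single bond. As drawn, from left to right, this step is a 1,2-shift of silicon from carbon to oxygen in an acylsilane.

What should this step cost? The forecaster reasoned that the new silicon-oxygen bond would be strong. It argued that a divalent carbon would cost more than that bond would give back. It judged that the step would be uphill. It expected the ring on C7 to help by spreading out the empty orbital at that carbon. It reasoned that the two methyl groups and the hydrogen would let silicon migrate readily. The forecaster concluded that the step would be slow.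

What should the transition state look like? The forecaster reasoned that an uphill step should have a transition state resembling the product. Si5-C7 should then be stretched well past its normal length. Si5-O4 should already be close to a real bond, a little longer than the final one. The forecaster concluded that the transition state would be late.

How long are the two bonds? The calculation locates a saddle point with a single imaginary frequency of 154i cm-1. Si5-O4 makes up 43% of the stretching of the two forming and breaking bonds in the imaginary mode, and Si5-C7 makes up 57% of the stretching of the two forming and breaking bonds in the imaginary mode. The bond that breaks enters the path with Si5-C7 measuring 1.95 Å at the reactant end of the path. The optimised saddle point has Si5-C7 measuring 2.05 Å at the transition state. The forecast of 2.25 Å for Si5-C7 came out 0.20 Å too long. The path closes with Si5-O4 measuring 1.74 Å at the product end of the path, and the saddle point has Si5-O4 measuring 1.85 Å at the transition state. The forecast of 1.90 Å for Si5-O4 came out 0.05 Å too long, which counts as a hit.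

How far have the bonds come at that point? By bond order is meant the Wiberg bond order in the IAO basis, by charge the IAO charge, at B3LYP-D3(BJ)/def2-SVP. The structure carries a bond order of 0.42 for Si5-O4 at the transition state and a bond order of 0.49 for Si5-C7, beside a bond order of 1.53 for C7-O4. Si5-O4 has covered 60% of the way to its product bond order, and Si5-C7 has covered 45% of the way to its product bond order. On average the two forming and breaking bonds stand at 52% of their change in bond order. As for the position on the path, the blind forecast that the transition state would be late does not hold: this is a central transition state. Si5-O4 is further along than Si5-C7 at the transition state.

How does charge sit on the three reacting atoms? The path opens with a charge of 0.88 e on Si5 at the reactant end of the path, and the saddle point has a charge of 1.10 e on Si5 at the transition state. For oxygen, the path opens with a charge of -0.40 e on O4 at the reactant end of the path, and the saddle point has a charge of -0.48 e on O4 at the transition state. For carbon, the same two points give a charge of 0.11 e on C7 at the reactant end of the path and a charge of 0.02 e on C7 at the transition state.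

What does the whole step cost? Barriers are counted from the reactant at its lowest located minimum; unless something else is named they are given in free energy (low modes after Grimme, 1 M), in the gas phase, at PBE0-D3(BJ)/def2-SVP//B3LYP-D3(BJ)/def2-SVP. The step carries a reaction energy in free energy (low modes after Grimme, 1 M) between the separate, relaxed molecules of the two sides at PBE0-D3(BJ)/def2-SVP//B3LYP-D3(BJ)/def2-SVP in the gas phase that comes to 31.7 kcal/mol.

Does a continuum medium move the climb? Going from the gas phase to a conductor-like polarizable continuum model of acetonitrile at B3LYP-D3(BJ)/def2-SVP, in electronic energy, raises the barrier, counted from the reactant at its lowest located minimum, by 1.2 kcal/mol. Going from the gas phase to the SMD (solvation model based on density) continuum model of toluene at B3LYP-D3(BJ)/def2-SVP, in electronic energy, moves the barrier, counted from the reactant at its lowest located minimum, by 0.5 kcal/mol, which counts as about the same.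

How high is the climb itself? With the saddle point and the minima on both sides kept as optimised at B3LYP-D3(BJ)/def2-SVP, the barrier in free energy (low modes after Grimme, 1 M) above the reactant at its lowest located minimum in the gas phase comes to 35.6 kcal/mol at B3LYP-D3(BJ)/def2-SVP, 28.7 kcal/mol at ωB97M-V/def2-TZVP, 35.4 kcal/mol at ωB97X-D/6-311+G(d,p), 31.7 kcal/mol at ωB97X-D/def2-TZVP and 35.3 kcal/mol at PBE0-D3(BJ)/def2-SVP. The blind forecast of 28.0 kcal/mol for the barrier in free energy (low modes after Grimme, 1 M) above the reactant at its lowest located minimum at PBE0-D3(BJ)/def2-SVP//B3LYP-D3(BJ)/def2-SVP in the gas phase came out 7.3 kcal/mol too low. For steps of this kind the more reliable ωB97M-V/def2-TZVP puts the reaction energy about 9 kcal/mol lower than PBE0-D3(BJ)/def2-SVP does, which would make it about +23 kcal/mol in free energy for this step.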